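A: Start with the five-membered ring of `CCO[C:10]1=[C:8](C(=O)OC)[C:7](=[O:3])[C:1](=[O:9])[N:4]1C`. N4 carries a methyl group, C10 an ethoxy group and C8 an ester group. C1 and C7 sit side by side as two carbonyl carbons, with O9 on C1 and O3 on C7.

B: And what is drawn for the step?

A: The whole step is `CCO[C:10]1=[C:8](C(=O)OC)[C:7](=[O:3])[C:1](=[O:9])[N:4]1C>>CCO/[C:10]([C:8](C(=O)OC)=[C:7]=[O:3])=[N:4]\C.[C-:1]#[O+:9]`.

B: The step drawn here, read from left to right, is a loss of carbon monoxide from a pyrrole-2,3-dione to an imidoylketene.

A: Two bonds break, N4-C1 and C1-C7, and C1 goes off with O9 as carbon monoxide. In the open chain N4-C10 rises to a double bond, C7-C8 rises to a double bond, and C8-C10 drops to a single bond, while in the carbon monoxide C1-O9 rises to a triple bond.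

B: What would one expect from the structures alone?

A: The forecaster reasoned that C1-C7 should be a weak link between two carbonyl carbons. It thought that N4-C1 would be the stronger bond as an amide bond. C1-C7 should then rupture first, and only then would N4-C1 let go. The forecaster pictured C1 pivoting on N4 in between. That should give a path with two distinguishable stages. The forecaster reasoned that the ring would be partly opened at the transition state, and that this would place it near the midpoint of the path. The forecaster assumed that the amide bond would resist, and it guessed a barrier from there.

B: On what footing do we follow the path?

A: Unless something else is named, an energy here is an electronic energy at B3LYP-D3(BJ)/def2-SVP in the gas phase, and a barrier is counted from the minimum at the reactant end of the path. Bond orders are Wiberg bond orders in the IAO basis and charges are IAO charges.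

B: Then take N4-C1 and C1-C7. Where do they stand on the way up?

A: At 25% of the stretch of the path in which the bonds change the electronic energy at B3LYP-D3(BJ)/def2-SVP in the gas phase is 31.8 kcal/mol above the minimum at the reactant end of the path, with N4-C1 at 1.67 Å (bond order 0.76), C1-C7 at 1.89 Å (0.64).

B: Where does the transition state lie?

A: The transition state comes at 56% of the stretch of the path in which the bonds change.

B: And N4-C1 and C1-C7 at that point?

A: At 56% of the stretch of the path in which the bonds change the electronic energy at B3LYP-D3(BJ)/def2-SVP in the gas phase is 46.7 kcal/mol above the minimum at the reactant end of the path, with N4-C1 at 2.12 Å (bond order 0.29), C1-C7 at 2.27 Å (0.24). The point at 56% of that stretch is not the path's end: its energy stands 9.0 kcal/mol above the minimum at the product end of the path. The calculation finds a reaction energy of 37.7 kcal/mol in electronic energy between the minima at the two ends of the path at B3LYP-D3(BJ)/def2-SVP in the gas phase.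

B: How high is the barrier?

A: The climb comes out as a 46.7 kcal/mol barrier in electronic energy above the minimum at the reactant end of the path at B3LYP-D3(BJ)/def2-SVP in the gas phase. Beside it stands a 43.6 kcal/mol barrier in electronic energy above the minimum at the reactant end of the path at ωB97M-V/def2-TZVP//B3LYP-D3(BJ)/def2-SVP in the gas phase. The blind forecast of 34.0 kcal/mol for the barrier in electronic energy above the minimum at the reactant end of the path at B3LYP-D3(BJ)/def2-SVP in the gas phase was 12.7 kcal/mol too low.

B: And the position of the transition state along the path?

A: The blind forecast that the transition state would be central does not hold: judged by how far the bond changes have come, the transition state is late.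

B: Do the bonds change together or one after the other?

A: The forecast that the path would run in two stages does not hold: along the path the bonds change in one stage.

B: What of the sequence of N4-C1 and C1-C7?

A: N4-C1 reaches half of its change at 37% of the stretch of the path in which the bonds change, and C1-C7 reaches half of its change at 41% of that stretch. The blind forecast that C1-C7 would change before N4-C1 along the path stays open: the calculation does not settle it. B3LYP-D3(BJ)/def2-SVP puts this step's reaction energy too high: on the same geometries ωB97M-V/def2-TZVP gives +28.4 kcal/mol.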